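How high is the barrier for `C[n:1]1[n:2][n:4][c:3](CC(F)(F)F)[n:7]1>>C[N-:1][N+:7]#[C:3]CC(F)(F)F.[N:2]#[N:4]`, and what does its transition state look like?

The forecaster's first thought on seeing these structures was that the five-membered ring would split into dinitrogen and a nitrile imine. Let us read the drawing slowly before going on. Going round the ring we meet N1, N2, N4, C3 and N7, and N7 closes back onto N1. N1 bears the methyl group, and C3 bears the trifluoroethyl group through its methylene carbon. C3-N4 and N1-N2 are the two bonds that break. N2 and N4 leave as one molecule, joined by a triple bond. N7 stays bonded to both C3 and N1, so it ends up in the middle of an open chain. That chain carries a negative formal charge on N1 and a positive one on N7, with a triple bond from N7 to C3.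

As drawn, from left to right, this step is a loss of dinitrogen from a 2,5-disubstituted tetrazole to a nitrile imine.

Your question has two parts, the height of the barrier and the look of the transition state, and the forecaster reasoned about both. It reasoned that the ring would give up its stabilization on losing dinitrogen. It reasoned that the nitrile imine would be a high-energy species, so the step should be endothermic. The forecaster reasoned that the barrier should stand above the reaction energy. For the geometry, the forecaster thought that N1-N2 would be the weaker of the two breaking bonds. It expected N1-N2 to stretch further than C3-N4 and to be the longer of the two at the transition state. The forecaster judged that the step should be endothermic and that the departing dinitrogen should be close to a triple bond at the saddle point. It concluded that the transition state would resemble the products and would be late.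

Now to the calculation, one item at a time. What follows is electronic energy at B3LYP-D3(BJ)/def2-TZVP on geometries from B3LYP-D3(BJ)/def2-SVP in the gas phase wherever nothing else is named, with each barrier counted from the reactant at its lowest located minimum. For the whole step the calculation has a 20.6 kcal/mol reaction energy in electronic energy between the separate, relaxed molecules of the two sides at B3LYP-D3(BJ)/def2-TZVP//B3LYP-D3(BJ)/def2-SVP in the gas phase. For the climb to the transition state, in the calculation, keeping the structures of the saddle point and of the minima on both sides as B3LYP-D3(BJ)/def2-SVP gave them, the barrier in electronic energy above the reactant at its lowest located minimum in the gas phase is 45.1 kcal/mol at B3LYP-D3(BJ)/def2-SVP, 51.4 kcal/mol at M06-2X/6-311+G(d,p), 51.7 kcal/mol at M06-2X/def2-TZVP, 56.0 kcal/mol at ωB97X-D/def2-SVP and 41.6 kcal/mol at B3LYP-D3(BJ)/def2-TZVP. The blind forecast of 42.0 kcal/mol for the barrier in electronic energy above the reactant at its lowest located minimum at B3LYP-D3(BJ)/def2-TZVP//B3LYP-D3(BJ)/def2-SVP in the gas phase came out 0.4 kcal/mol too high, which counts as a hit.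

How long are the breaking bonds? The ring starts out with a C3-N4 distance of 1.36 Å at the reactant end of the path and an N1-N2 distance of 1.33 Å. The optimised transition state has a C3-N4 distance of 1.81 Å at the transition state. The forecast of 1.85 Å for C3-N4 came out 0.04 Å too long, which counts as a hit. For the other breaking bond, the same structure has an N1-N2 distance of 2.20 Å. The forecast of 2.05 Å for N1-N2 came out 0.15 Å too short, which counts as a hit.

What do the bonds of the ring look like at that point? By bond order is meant the Wiberg bond order in the IAO basis, by charge the IAO charge, at B3LYP-D3(BJ)/def2-SVP. Start with the two breaking bonds. The bond order of N1-N2 at the transition state, 0.31, is smaller than that of C3-N4, 0.51. The other three ring bonds appear as C3-N7 with a bond order of 1.85 at the transition state, N2-N4 with a bond order of 2.54 and N7-N1 with a bond order of 1.48.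

Which way does the charge on N1 move? The calculation pairs N1 with a charge of 0.15 e at the reactant end of the path with N1 with a charge of -0.17 e at the transition state.

Now the last part of your question: how far along the path does the transition state stand? Along the path the bonds change in one stage. C3-N4 has made 62% of its change in bond order at the transition state, and N1-N2 has made 76% of its change in bond order. On average the two breaking bonds stand at 69% of their change in bond order. The blind forecast that the transition state would be late holds: this is a late transition state.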